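`C=[N:3][N@H+:8]([O-:6])[C:4](N)=O`

The bonds that change sit in a ring of three atoms: N8, C4 and O6. In the starting material `C=[N:3][N@H+:8]([O-:6])[C:4](N)=O`, N8 carries a hydrogen and a formal positive charge, and it is bonded to three heavy atoms: the imine nitrogen N3, the negatively charged oxygen O6 and the carbonyl carbon C4 of the carbamoyl group. In `C=[N:3][NH:8][O:6][C:4](N)=O` the same carbamoyl group hangs on O6, and N8 is a neutral nitrogen with one hydrogen, still bonded to N3 and O6. Written out in full, the step is `C=[N:3][N@H+:8]([O-:6])[C:4](N)=O>>C=[N:3][NH:8][O:6][C:4](N)=O`.

So the carbamoyl carbon slides from nitrogen to the neighbouring oxygen. The N8-C4 bond breaks. The C4-O6 bond forms. The link between N8 and O6 stays in place throughout and is the third side of the triangle. The formal charges on N8 and O6 are gone in the product.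

For somebody who wants to know how such a shift runs, several things are open. How high is the climb? Where on the way from one structure to the other does the top of the hill lie? How far apart are C4 and O6 at that top, and how much of the old link from C4 to N8 is left there? Where does the energy end up once the carbon has settled on oxygen?

Two conventions are needed for the walk. For the energies, the level is B3LYP-D3(BJ)/def2-SVP in the gas phase and the energies are given in electronic energy, unless something else is named; a barrier is counted from the minimum at the reactant end of the path. For the bonds, bond orders are Wiberg bond orders in the IAO basis.

Start the walk from the reactant end and watch C4, which has to keep contact with N8 while reaching over to O6. As for the overall form of the route, the path has a single stage. The place to stop and look at the triangle is the top of the hill, and the transition state lies at 21% of the stretch of the path in which the bonds change. The two distances from C4 are the thing to read there: at 21% of the stretch of the path in which the bonds change the electronic energy at B3LYP-D3(BJ)/def2-SVP in the gas phase is 31.0 kcal/mol above the minimum at the reactant end of the path, with C4-O6 at 1.75 Å (bond order 0.40), N8-C4 at 1.58 Å (0.62). On the question of how the two bonds compare at that spot, C4-O6 is further along than N8-C4 at the transition state. As a description of the saddle point as a whole, judged by how far the bond changes have come, the transition state is early.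

The height of the hill is the number a chemist asks for next. On the geometry's own method the calculation gives a barrier of 31.0 kcal/mol in electronic energy above the minimum at the reactant end of the path at B3LYP-D3(BJ)/def2-SVP in the gas phase. A second energy on the same geometries comes out as a barrier of 28.3 kcal/mol in electronic energy above the minimum at the reactant end of the path at ωB97M-V/def2-TZVP//B3LYP-D3(BJ)/def2-SVP in the gas phase.

Past the top, keep the eye on the same two distances and go to the far end, where C4 belongs to O6 and the question is what remains between C4 and N8 and where the energy stands: at 100% of the stretch of the path in which the bonds change the electronic energy at B3LYP-D3(BJ)/def2-SVP in the gas phase is 8.8 kcal/mol below the minimum at the reactant end of the path, with C4-O6 at 1.42 Å (bond order 0.87), N8-C4 at 2.21 Å (0.02).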